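Across `CC[C:1]#[N+:4][CH2-:8].CCS[CH:6]=[CH2:2]>>CCS[C@H:6]1[C:1](CC)=[N:4][CH2:8][CH2:2]1` two bonds have to be made, C1-C6 and C8-C2, and none has to be broken outright. As drawn, from left to right, this step is a 1,3-dipolar cycloaddition of a nitrile ylide to an alkene. The ylide `CC[C:1]#[N+:4][CH2-:8]` has C1, N4 and C8 as its three-atom reacting unit. C1 bears an ethyl group and is joined by a triple bond to N4, which carries the formal positive charge. C8 is a methylene end on N4, with two hydrogens and the formal negative charge. The alkene `CCS[CH:6]=[CH2:2]` is ethyl vinyl sulfide, and its double bond runs between C6 and C2. C6 carries one hydrogen and the ethylsulfanyl group, attached through sulfur. C2 is a terminal methylene end with two hydrogens. The ethyl group on sulfur takes no part in any bond change. The new bonds pair the ends of the three-atom unit with the two alkene carbons: C1, the end with the ethyl group, is joined to C6, the carbon with sulfur, and C8, the methylene end, is joined to C2, the terminal carbon. C6-C2 drops to a single bond. New in the product `CCS[C@H:6]1[C:1](CC)=[N:4][CH2:8][CH2:2]1` is a five-membered ring of four carbons and one nitrogen, closed by the two new bonds and free of formal charges. In that ring C1 has its ethyl group and a double bond to N4, and C6, now a stereocentre, has its hydrogen and its ethylsulfanyl group. Geometries from B3LYP-D3(BJ)/def2-SVP; on them electronic energies in the gas phase, barriers from the complex of the two partners. From the separated molecules this step's barrier at B3LYP-D3(BJ)/def2-SVP reads 1.3 kcal/mol; they first bind to a complex 7.5 kcal/mol below them, and from that complex the barriers here are counted. One caution: in a basis of this size each partner borrows the other's basis functions once the two are close, which lowers the complex and the transition state by a few kcal/mol against the separated molecules (basis-set superposition). This step's barrier reads 8.8 kcal/mol at B3LYP-D3(BJ)/def2-SVP and 9.6 kcal/mol at ωB97M-V/def2-TZVP, a move by +0.8 kcal/mol. Its class, 193 steps computed alike, has a median of +1.3 kcal/mol for that change, with eight of ten from +0.5 kcal/mol to +1.9 kcal/mol: this step lies inside that span. For a next step of this class computed alike: add the class's median to the barrier at B3LYP-D3(BJ)/def2-SVP and allow for 0.8 kcal/mol: in eight of ten or more of these steps the sum lay that near the barrier at ωB97M-V/def2-TZVP. For this step the sum is 10.1 kcal/mol and the barrier at ωB97M-V/def2-TZVP 9.6 kcal/mol: 0.5 kcal/mol apart, within the allowance; without the median added the miss is 0.8 kcal/mol; this step is itself among the 193 steps counted.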